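Take the groups around the reacting atoms in `c12oc3-c4c(c5c(o4)[c:7]c(OC[CH:2]=[CH2:4])c(c5)O)C([C@](c3c2cc(O)c(c1)O)(O)CC(C)=O)=O>>Oc1cc2c(c3c(o2)-c2c(c4c(o2)[c:7]2[CH2:4][CH:2]COc2c(O)c4)C([C@]3(O)CC(=O)C)=O)cc1O`. C7 is a ring carbon drawn as a radical centre without hydrogen. One of its neighbours bears the ether oxygen of the allyl group, and the other bears the furan oxygen. C4 is the terminal methylene of that allyl group, and C2 is its inner carbon.

This is a six-membered ring closure by an aryl radical on an allyl group.

Which bonds change? C4-C7 forms, and C4-C2 becomes a single bond, with the radical drawn on C2 in the product.

How high should the barrier be, and how long should the forming bond be? The forecaster reasoned that a very reactive aryl radical and a strongly exothermic bond formation should give an early transition state. The forecaster expected the bending of the short tether to add some cost. It thought the ring constraint should draw the forming bond in slightly.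

Now the transition state. The computed structure has C4-C7 of length 2.37 Å at the transition state.

The guess of 2.30 Å for C4-C7 ended up 0.07 Å too short.

The alkene bond appears as a C4-C2 distance of 1.32 Å at the reactant end, a C4-C2 distance of 1.34 Å in the transition structure and a C4-C2 distance of 1.48 Å at the product end. The new ring bond stands at a C4-C7 distance of 1.51 Å at the end of the path.

What does the climb cost? Numbers mean gas-phase electronic energy, counted from the starting minimum.

Energies and geometries were obtained with a neural network potential named OrbMol v2.

The calculation gives a 3.5 kcal/mol barrier. The path was followed from one initial conformer.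

The blind guess of 7.0 kcal/mol for the barrier proved 3.5 kcal/mol too high.

The balance of the whole step is a -41.9 kcal/mol reaction energy, from start to end of the path. The potential approximates ωB97M-V in def2-TZVPD.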